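`O=[C:2]=[CH:9]Cl.CCC[CH:5]=[O:1]>>CCC[C@@H:5]1[C@@H:9](Cl)[C:2](=O)[O:1]1`

`O=[C:2]=[CH:9]Cl.FC(F)(F)c1cccc([CH:5]=[O:1])c1>>O=[C:2]1[C@H:9](Cl)[C@@H:5](c2cccc(C(F)(F)F)c2)[O:1]1`

Taken from left to right as drawn, the one reaction is a [2+2] cycloaddition of a ketene with a carbonyl compound to a beta-lactone and so is the other.

The single change between the two structures is the group on C5: the propyl member carries a propyl group there, the 3-(trifluoromethyl)phenyl member a 3-(trifluoromethyl)phenyl group. The left-hand side of each member holds two separate molecules. One is the same ketene in both members, with C2 double-bonded to C9 and to an oxygen atom, and with chlorine and hydrogen on C9. The other is the carbonyl compound, with C5 double-bonded to O1 and bearing hydrogen and the varied group. The right-hand side of each member holds one molecule, a beta-lactone. This molecule contains a four-membered ring. The ring runs from O1 through C2, C9 and C5 back to O1. Two bonds form in both members: C9-C5 and C2-O1. C9-C2 drops to a single bond, and C5-O1 drops to a single bond. The varied group is bound directly to C5 on both sides, on an atom whose bonds change: C5 is the carbonyl carbon on the left-hand side and a ring carbon on the right-hand side. In the propyl member, C5 is bound to the end carbon of a straight chain of three carbons. In the 3-(trifluoromethyl)phenyl member, C5 is bound to a carbon of a benzene ring. Counting that carbon as position one, the trifluoromethyl group stands on position three of the ring, further off from the atoms whose bonds change.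

One definition serves both members: right-hand side less left-hand side, taken between the separate, relaxed molecules of the two sides; the same structures, those optimised in the gas phase, are used in both media; what is compared throughout is the electronic reaction energy at B3LYP-D3(BJ)/def2-SVP; which member has the lower, that is the more negative, reaction energy is said only for differences above 1.0 kcal/mol.

In the gas phase, -37.1 kcal/mol is computed as the reaction energy of the propyl member, -33.1 kcal/mol as that of the 3-(trifluoromethyl)phenyl member; the two differ by 4.0 kcal/mol, with the propyl member the lower.

In a conductor-like polarizable continuum model of acetonitrile the reaction energy of the propyl member is -37.5 kcal/mol and that of the 3-(trifluoromethyl)phenyl member -33.4 kcal/mol; the two differ by 4.1 kcal/mol, with the propyl member the lower.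

Subtracting the propyl member's reaction energy from the 3-(trifluoromethyl)phenyl member's gives the energy of a formal exchange: the 3-(trifluoromethyl)phenyl member's reaction forwards, the propyl member's backwards.

As the medium changes, the propyl member's reaction energy shifts by -0.4 kcal/mol, the 3-(trifluoromethyl)phenyl member's by -0.3 kcal/mol: the difference goes from +4.0 kcal/mol to +4.1 kcal/mol, a change of 0.1 kcal/mol.

For this class the count runs over 461 pairs, which draw on 357 reactions: a reaction energy shifts by 0.5 kcal/mol in the median, a difference by 0.3 kcal/mol (sizes only); eight in ten differences change by 0.8 kcal/mol at most; a lower member can be named in the gas phase in 393 pairs: in the conductor-like model of acetonitrile the same member is lower in 383, the other in none, and the call is too close in 10; this pair was itself counted.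

For one more pair from the class, no correction is applied: the difference in the gas phase is taken over in the conductor-like model of acetonitrile, and eight times out of ten that misses by 0.8 kcal/mol or less; the lower member stays the lower in 383 of 393 pairs that can be ranked; for a single reaction energy the median shift is 0.5 kcal/mol, above the difference's 0.3 kcal/mol yet under two times that; the accuracy of the continuum model is not what these counts test.

This pair: a change of 0.1 kcal/mol in the difference, within the 0.8 kcal/mol that covers eight pairs in ten; and the propyl member keeps the lower reaction energy from the gas phase to the conductor-like model of acetonitrile.

How often such an estimate holds was counted on some computed cases of the class; for further cases it may hold less often.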